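What do the structures as drawn tell before any number is asked for? In `[H]/[N:7]=[C:6]([OH:4])\[CH:9]=[C:5](/C)N` the oxygen O4 sits on C6, which also carries the imine nitrogen N7, and C9 links C6 to C5, the carbon that bears a methyl and an amino group. The step is `[H]/[N:7]=[C:6]([OH:4])\[CH:9]=[C:5](/C)N>>C[C:5](N)([OH:4])[CH:9]=[C:6]=[NH:7]`: C5-O4 forms and C6-O4 breaks, and the four atoms O4, C5, C9 and C6 make up the ring of the transition state. The second member, `[H]/[N:7]=[C:6]([O:4]C)\[CH:9]=[C:5](/C)N`, carries a methyl group on O4 where the other carries hydrogen. The change thus stands on the very atom that trades one bond for another.

What would one expect from that? The forecaster pictured O4 bridging both carbons and taking on partial positive character there. It reasoned that a methyl group on the oxygen should give it electron density and ease the bridging. The forecaster also thought that the hydroxyl group could hold a stabilising contact with the amino group in the reactant, which should add to the hydrogen member's climb, but this premise is mistaken: as drawn, the amino group lies trans to C6 across the C9-C5 double bond, out of the hydroxyl group's reach. The added size of the methyl group was expected to cost something, though the forecaster judged that this cost should weigh little beside the other two effects it had assumed.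

Before any energy, the convention has to be known: barriers are counted from the minimum at the reactant end of the path; unless something else is named they are given in electronic energy, in the gas phase, at ωB97M-V/def2-TZVP//B3LYP-D3(BJ)/def2-SVP. By the calculation, the barrier in electronic energy above the minimum at the reactant end of the path at ωB97M-V/def2-TZVP//B3LYP-D3(BJ)/def2-SVP in the gas phase of the methyl member lies 3.0 kcal/mol below that of the hydrogen member. On the direction, the blind forecast that the methyl member would have the lower barrier holds: the barrier in electronic energy above the minimum at the reactant end of the path at ωB97M-V/def2-TZVP//B3LYP-D3(BJ)/def2-SVP in the gas phase for the methyl member, 58.9 kcal/mol, is lower than that for the hydrogen member, 61.9 kcal/mol. On the size, the blind forecast of 2.0 kcal/mol for the gap by which the methyl member would lie below the other, both barriers taken in electronic energy above the minimum at the reactant end of the path at ωB97M-V/def2-TZVP//B3LYP-D3(BJ)/def2-SVP in the gas phase, came out 1.0 kcal/mol too small, which counts as a hit.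

What sits on the migrating oxygen at the saddle point? For that, charges are IAO charges and bond orders are Wiberg bond orders in the IAO basis, at B3LYP-D3(BJ)/def2-SVP. The calculation finds that the charge on O4 at the transition state of the methyl member, -0.37 e, is more positive than that at the transition state of the hydrogen member, -0.48 e. By these charges, the guess that the methyl group would give O4 more electron density does not hold. How evenly do the bonds change? Here the synchronicity at the transition state of the hydrogen member, 0.90, is smaller than that at the transition state of the methyl member, 0.97, and at the transition state of the methyl member, C5-O4 and C6-O4 are about equally far along. Where on the path does the saddle point lie? By the calculation, the transition state is central in both members. What stays alike is soon told: the two members are about the same in the mean share of their change in bond order that the two forming and breaking bonds have made, the charge on C5 and the charge on C6, all at the transition state. And where does the step end? The calculation finds that the reaction energy in electronic energy between the minima at the two ends of the path at ωB97M-V/def2-TZVP//B3LYP-D3(BJ)/def2-SVP in the gas phase for the hydrogen member, 24.0 kcal/mol, and that for the methyl member, 23.8 kcal/mol, are about the same.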